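The bonds change in a ring of six atoms at the saddle point, and the reaction that holds this ring is `[H]/[N:8]=[CH:2]/C(O)C[CH:6]([NH2:3])[CH2:5]O>>[H]/[N:3]=[CH:6]/CC(O)[CH:2]([NH2:8])[CH2:5]O`. The class of this step gathers steps that start from one molecule, drawn from two public data sets and recomputed at one level, in each of which, as here, a carbon-carbon bond forms, a hydrogen-nitrogen bond forms, a carbon-carbon bond breaks, a hydrogen-nitrogen bond breaks, a carbon-nitrogen single bond becomes a double bond and a carbon-nitrogen double bond becomes a single bond. In the steps of one class the same bonds change and the same ones share an atom; the members have at most 10 non-hydrogen atoms.

What stands at the reacting atoms of the reactant? The molecule is an open chain with an imine at one end. C2 is the imine carbon: it carries one hydrogen, a double bond to N8, and a bond to a carbon that bears a hydroxyl group. N8 carries one hydrogen. C6 carries one hydrogen, the amino nitrogen N3 and the methylene carbon C5, and C5 bears a hydroxyl group. N3 has two hydrogens, and H3 is one of them. Between C2 and C6 lie two carbon atoms, the hydroxyl-bearing one on the side of C2 and a methylene carbon on the side of C6.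

Which bonds change between these atoms? C6-C5 breaks and C5-C2 forms. N3-H3 breaks and N8-H3 forms. C6-N3 rises to a double bond, and C2-N8 drops to a single bond.

What is new in the product? The imine now lies at the other end of the chain: C6 carries the double bond to N3, which keeps one hydrogen. C2 bears the amino nitrogen N8, with two hydrogens, and the hydroxyl-bearing carbon C5.

The two barriers told here count from the minimum at the reactant end of the path; in this class one molecule passes through the saddle point; all at B3LYP-D3(BJ)/def2-SVP, geometries and harmonic frequencies too, as an ideal gas at 298.15 K and 1 atm. A Gibbs free energy of activation adds to the electronic barrier the changes in zero-point energy, thermal enthalpy and, times minus the temperature, entropy. This step's barrier goes from 65.8 kcal/mol in electronic energy to 62.4 kcal/mol in free energy: by -3.4 kcal/mol. -3.1 kcal/mol is the median correction over 39 of the class's steps, and -4.5 kcal/mol to -2.0 kcal/mol holds four in five of them; the step told here lies inside that range. With 3.1 kcal/mol taken off, the electronic barrier met the barrier in free energy within 1.4 kcal/mol in at least four of five counted steps; the same serves for a further step of the class. Here: 62.7 kcal/mol with the median correction, 62.4 kcal/mol by the calculation: 0.3 kcal/mol apart, inside the margin.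

How often such an estimate holds was counted on some computed cases of the class; for further cases it may hold less often.

This step's electronic barrier is better taken from ωB97M-V/def2-TZVP, which on the same geometries gives 74.8 kcal/mol.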